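`C=CC[N+:2](=[CH2:3])[O-:8].C1C[CH:9]=[CH:6]1`

The one position that varies in this series is the group on N2, and four groups are tried there: allyl, phenyl, cyclopropyl and (methoxycarbonyl)methyl. The allyl member is drawn as `C=CC[N+:2](=[CH2:3])[O-:8].C1C[CH:9]=[CH:6]1>>C=CC[N:2]1[CH2:3][C@@H:6]2CC[C@@H:9]2[O:8]1`. Its dipole, `C=CC[N+](=C)[O-]`, has three counterparts in the series: `C=[N+]([O-])c1ccccc1` with the phenyl group, `C=[N+]([O-])C1CC1` with the cyclopropyl group and `C=[N+]([O-])CC(=O)OC` with the (methoxycarbonyl)methyl group. The alkene `[CH:9]1=[CH:6]CC1` is the same in all four members, a four-membered ring that holds its double bond between C6 and C9.

All four members share one set of drawn changes. In the same step, C3-C6 forms and O8-C9 forms. C3-N2 drops to a single bond, and C6-C9 drops to a single bond. At the transition state of every member, the reacting atoms C3, N2, O8, C9 and C6 make up a ring of five atoms. In the allyl product, `C=CC[N:2]1[CH2:3][C@@H:6]2CC[C@@H:9]2[O:8]1`, a five-membered ring holding these atoms shares C6 and C9 with the four-membered ring of the alkene. In each drawn dipole, N2 carries a formal positive charge and O8 a formal negative one, and both atoms are neutral in the product.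

The variation therefore sits on the middle atom of the dipole. The group is attached to N2, outside the ring of five atoms, and it stands on neither C3 nor O8, the two dipole atoms that take up a new bond. As drawn, the members fall into two pairs according to the atom bound to N2. In the allyl and (methoxycarbonyl)methyl members, N2 carries an open chain that begins with a methylene carbon, and the next carbon along belongs to a double bond: to a second carbon in the allyl group, to an oxygen in the (methoxycarbonyl)methyl group. In the phenyl and cyclopropyl members, N2 is bonded directly to a ring carbon, in a six-membered ring for phenyl and a three-membered ring for cyclopropyl.

Three questions are open. How high is the barrier for each group? Do the two drawn pairs stay together in the barriers? Which other quantity changes from member to member along with the barrier? The discussion stays with computed quantities for these four members.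

From here on, unless something else is named, barriers are counted from the separated molecules and given in electronic energy, in the gas phase, at ωB97M-V/def2-TZVP//B3LYP-D3(BJ)/def2-SVP. Each member's transition state is the endo one; the exo paths are not compared here. The height of the barrier comes first. In rising order of the barrier in electronic energy above the separated molecules at ωB97M-V/def2-TZVP//B3LYP-D3(BJ)/def2-SVP in the gas phase: the phenyl member, 10.0 kcal/mol; the (methoxycarbonyl)methyl member, 13.0 kcal/mol; the allyl member, 14.5 kcal/mol, and the cyclopropyl member, 14.8 kcal/mol, about the same. The spread across the four members comes to a range of 4.8 kcal/mol between the lowest and the highest value of the barrier in electronic energy above the separated molecules at ωB97M-V/def2-TZVP//B3LYP-D3(BJ)/def2-SVP in the gas phase in the series. Beside it stands a range of 5.3 kcal/mol between the lowest and the highest value of the barrier in electronic energy above the separated molecules at B3LYP-D3(BJ)/def2-SVP in the gas phase in the series.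

The reaction energy is the first quantity to set beside these barriers, with the dipole and the alkene on one side and the fused product on the other. In rising order of the reaction energy in electronic energy between the separate, relaxed molecules of the two sides at ωB97M-V/def2-TZVP//B3LYP-D3(BJ)/def2-SVP in the gas phase: the phenyl member, -47.0 kcal/mol, and the (methoxycarbonyl)methyl member, -46.4 kcal/mol, about the same; the allyl member, -44.4 kcal/mol, and the cyclopropyl member, -43.7 kcal/mol, about the same. Does the reaction energy go along with the barrier here? Among the four members, in every pair that differs in both, the lower barrier in electronic energy above the separated molecules at ωB97M-V/def2-TZVP//B3LYP-D3(BJ)/def2-SVP in the gas phase goes with the lower reaction energy between the separate, relaxed molecules of the two sides; in one further pair the barrier differs though the reaction energy does not.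

The geometry of the transition state comes next. Charges are IAO charges and bond orders are Wiberg bond orders in the IAO basis, at B3LYP-D3(BJ)/def2-SVP. How far has the reaction come at that point? The transition state is early in all four members. C3-C6 is the new bond that links the methylene end of the dipole to the alkene. In rising order of the length of C3-C6 at the transition state: the cyclopropyl member, 2.09 Å; the allyl member, 2.17 Å, and the (methoxycarbonyl)methyl member, 2.19 Å, and the phenyl member, 2.19 Å, about the same. O8-C9 is the new bond that links the oxygen of the dipole to the second alkene carbon. The optimised structures have O8-C9 measuring 2.16 Å at the transition state of the allyl member and O8-C9 measuring 2.25 Å at the transition state of the phenyl member. They also have O8-C9 measuring 2.22 Å at the transition state of the cyclopropyl member and O8-C9 measuring 2.18 Å at the transition state of the (methoxycarbonyl)methyl member. Does the O8-C9 distance at the transition state go along with the barrier? Among the four members, in two of the three pairs that differ in both, the lower barrier in electronic energy above the separated molecules at ωB97M-V/def2-TZVP//B3LYP-D3(BJ)/def2-SVP in the gas phase goes with the longer O8-C9 distance at the transition state, in the other one with the shorter: the two do not go one way together; in two further pairs the barrier differs though that distance does not.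

The charges on the two dipole atoms that take up a new bond remain to be read, beginning with O8. The calculation places -0.44 e on O8 at the transition state of the allyl member and -0.46 e on O8 at the transition state of the phenyl member. It also places -0.45 e on O8 at the transition state of the cyclopropyl member and -0.45 e on O8 at the transition state of the (methoxycarbonyl)methyl member. The methylene end C3 is the other such atom. In the optimised structures there stand -0.19 e on C3 at the transition state of the allyl member and -0.19 e on C3 at the transition state of the phenyl member. Beside these come -0.19 e on C3 at the transition state of the cyclopropyl member and -0.18 e on C3 at the transition state of the (methoxycarbonyl)methyl member.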